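What barrier and what transition state belong to the step `O=[N+]([O-])c1cccc([C:9](=[O:1])/[CH:6]=[CH:8]\[O:5][SiH3:2])c1>>O=[N+]([O-])c1cccc(/[C:9]([O:1][SiH3:2])=[CH:6]/[CH:8]=[O:5])c1`? The forecaster could see the structures, the bonds that change, the level and the medium; it could see no number of the calculation. The step drawn here, read from left to right, is a 1,5-shift of a silyl group between the two oxygens of a silyl enol ether of a 1,3-dicarbonyl compound.

The drawing shows the following. In the reactant, Si2 sits on O5, C8 carries O5 and is double-bonded to C6, and C9 holds the carbonyl oxygen O1 and the aryl ring with its nitro group. In the product, Si2 sits on O1. O1-Si2 forms and O5-Si2 breaks in the same step. C9-C6 and C8-O5 each rise to a double bond, while O1-C9 and C6-C8 each drop to a single bond.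

The forecaster pictured silicon bound to both oxygens at once in a cyclic transition state. It reasoned that silicon would accept such a hypervalent geometry readily. It expected the shift to be facile for that reason. The forecaster expected the nitro group to raise the barrier a little by lowering the donor ability of O1. It also expected the same group to stabilise negative character on the oxygen framework, so that the net effect should be small. The forecaster judged that trading an aryl ketone for an aryl enol ether plus a free aldehyde would be close to thermoneutral. It concluded that the transition state should therefore sit near the middle of the path. It expected the two silicon-oxygen distances to be stretched about equally, each beyond a normal single bond. From the ease of hypervalent silicon and the cyclic geometry the forecaster inferred a figure for the barrier.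

Start with the silicon-oxygen bond at O5. The computed path has O5-Si2 measuring 1.72 Å at the reactant end of the path and O5-Si2 measuring 1.90 Å at the transition state. The forecast of 1.93 Å for O5-Si2 was 0.03 Å too long, which counts as a hit.

Turning to O1, the optimised path holds O1-Si2 measuring 1.73 Å at the product end of the path and O1-Si2 measuring 1.91 Å at the transition state. The forecast of 1.97 Å for O1-Si2 was 0.06 Å too long, which counts as a hit.

Next comes the position of the transition state on the path. Bond orders are Wiberg bond orders in the IAO basis and charges are IAO charges, at B3LYP-D3(BJ)/def2-SVP. At the transition state the calculation has O1-Si2 with a bond order of 0.46 at the transition state and O5-Si2 with a bond order of 0.47. O1-Si2 has covered 61% of the way to its product bond order, and O5-Si2 has covered 40% of the way to its product bond order. On average the two forming and breaking bonds stand at 50% of their change in bond order, with a synchronicity of 0.79 at the transition state. The blind forecast that the transition state would be central holds: this is a central transition state.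

The carbon-oxygen chain belongs to the same picture. Along it the saddle point shows C9-C6 with a bond order of 1.33 at the transition state and C8-O5 with a bond order of 1.43. Beside them stand O1-C9 with a bond order of 1.38 and C6-C8 with a bond order of 1.39. Along the path the bonds change in one stage.

The remaining item is the height of the climb. Unless something else is named, an energy here is an electronic energy with zero-point energy at B3LYP-D3(BJ)/def2-TZVP on geometries from B3LYP-D3(BJ)/def2-SVP in the gas phase, and a barrier is counted from the minimum at the reactant end of the path. For this step the calculation gives a barrier in electronic energy with zero-point energy above the minimum at the reactant end of the path at B3LYP-D3(BJ)/def2-TZVP//B3LYP-D3(BJ)/def2-SVP in the gas phase that comes to 6.2 kcal/mol. The blind forecast of 20.0 kcal/mol for the barrier in electronic energy with zero-point energy above the minimum at the reactant end of the path at B3LYP-D3(BJ)/def2-TZVP//B3LYP-D3(BJ)/def2-SVP in the gas phase was 13.8 kcal/mol too high.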